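The reactant `C=C/C=C\CF`, with labels `F[CH2:3]/[CH:1]=[CH:8]\[CH:5]=[CH2:2]`, is a chain of five carbon atoms. C3 sits at one end and carries a fluorine atom and the hydrogen H3. Next to it stand two double bonds as drawn, C1 to C8 and C5 to C2, joined through the single bond C8-C5. C2 is an unsubstituted methylene end. The cis arrangement at the C1 to C8 double bond places C3 and C5 on the same side of it.

What has to change to reach the product `[CH3:2]/[CH:5]=[CH:8]\[CH:1]=[CH:3]\F`? H3-C3 breaks and H3-C2 forms. C3-C1 rises to a double bond and C8-C5 rises to a double bond. C1-C8 drops to a single bond and C5-C2 drops to a single bond. In the product the fluorine stands on a vinylic carbon, and C2 has become a methyl carbon.

What would one expect from the structures alone? The forecaster pictured a hydrogen shift through a cyclic arrangement of six atoms, made of the five carbons and H3. It reasoned that the fluorine should disturb the energy balance only slightly, so that the reaction should be close to thermoneutral. The forecaster concluded that the transition state should therefore lie midway between the two ends. It thought that the two bonds to H3 would change together, with neither clearly first. The path was expected to run through one saddle point, with no intermediate. For the barrier the forecaster assumed the value it held typical of such shifts in simple dienes, which the fluorine should shift only slightly.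

Two conventions are needed for following the path. For the energies, the level is B3LYP-D3(BJ)/def2-SVP in the gas phase and the energies are given in electronic energy, unless something else is named; a barrier is counted from the minimum at the reactant end of the path. For the bonds, the bond orders are of Wiberg's kind, in the IAO basis and the charges are IAO charges.

Where does H3 stand near the reactant end? According to the calculation, 7% into the stretch of the path in which the bonds change, the electronic energy at B3LYP-D3(BJ)/def2-SVP in the gas phase stands at 13.0 kcal/mol above the minimum at the reactant end of the path; H3-C2 is 1.94 Å long (bond order 0.06), H3-C3 is 1.11 Å long (0.87).

The next thing to look at is the same pair of distances near the product end. There the calculation finds that 96% into that stretch the energy stands at 10.7 kcal/mol; H3-C2 is 1.11 Å long (bond order 0.89), H3-C3 is 2.00 Å long (0.05).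

Between these two points lies the top of the path. How high is it? The calculation gives a 29.1 kcal/mol barrier in electronic energy above the minimum at the reactant end of the path at B3LYP-D3(BJ)/def2-SVP in the gas phase. On the same geometries the second level gives a 33.8 kcal/mol barrier in electronic energy above the minimum at the reactant end of the path at ωB97M-V/def2-TZVP//B3LYP-D3(BJ)/def2-SVP in the gas phase. On the height, the blind forecast of 35.0 kcal/mol for the barrier in electronic energy above the minimum at the reactant end of the path at B3LYP-D3(BJ)/def2-SVP in the gas phase came out 5.9 kcal/mol too high.

Where on the path is the top? By the calculation, the transition state lies at 48% of the stretch of the path in which the bonds change. On its position, the blind forecast that the transition state would be central holds: judged by how far the bond changes have come, the transition state is central.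

How far have the two bonds to H3 come there? In the calculation, H3-C3 and H3-C2 are about equally far along at the transition state. On the sequence, the blind forecast that the two bonds would change together along the path is left without a verdict here.

What remains is the shape of the path as a whole, and here the forecast that the path would run in one stage holds: along the path the bonds change in one stage.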